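Bonds to track in `C[Si](C)(C)O[C@H:6]1[CH:2]=[N:9][CH2:4]1>>C[Si](C)(C)O/[CH:6]=[CH:2]/[N:9]=[CH2:4]`: C6-C4 breaks, C6-C2 rises to a double bond, N9-C4 rises to a double bond, and C2-N9 drops to a single bond. No bond forms between atoms that were apart: this is a reorganisation of links that already exist inside one ring.

Walk round the reactant. It has a four-membered ring holding one nitrogen. C6 carries the trimethylsilyloxy group and one hydrogen, and it is the stereocentre as drawn. C2 bears one hydrogen and is double-bonded to N9. N9 is single-bonded to C4, a methylene carbon, and C4 is bonded back to C6.

Now the electrons. Two pairs move, and two curly arrows are enough to draw the change: one runs from C6-C4 into C6-C2, the other from C2-N9 into N9-C4. Check the valences atom by atom. C6 gives up a single link and takes a double one, C4 does the same, and C2 and N9 each trade one double link for another. Every atom keeps its hydrogens, and no formal charge appears on either side.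

The product is an open chain. Reading along it: the silyl ether oxygen on C6, a double bond to C2 drawn trans, a single bond to N9, a double bond to C4, which is now a methylene end. C6 is an alkene carbon there, so the stereocentre is gone. The oxygen keeps its silyl group on both sides of the arrow, and the silicon with its three methyl groups stands outside the bond list.

How high is the saddle point between these two structures?

Energies are electronic, at B3LYP-D3(BJ)/def2-SVP; the barrier is counted from the minimum at the reactant end of the path; each number in a solvent rests on single points at the gas-phase geometries and is set against the gas phase; 0.5 kcal/mol or less counts as about the same. For this ring opening the calculation finds a barrier of 24.6 kcal/mol in the gas phase. For acetonitrile, the conductor-like model lowers the barrier by 0.3 kcal/mol; SMD raises it by 0.6 kcal/mol: the first counts as about the same as in the gas phase. For toluene, the conductor-like model lowers the barrier by 0.2 kcal/mol; SMD raises it by 0.7 kcal/mol: the first counts as about the same as in the gas phase. In the conductor-like model the barrier comes out about the same in acetonitrile and in toluene: 0.1 kcal/mol apart. By charge is meant the IAO charge. The labelled atoms are C6, C2, N9 and C4, the ring atoms of the reactant as drawn, and at them C6-C4 breaks, C6-C2 rises to a double bond, N9-C4 rises to a double bond and C2-N9 drops to a single bond. The labelled atoms bear about as much charge, whatever its sign, at the transition state as at the reactant end of the path. In every 100 steps computed alike whose labelled atoms bear about as much charge, signs aside, at the transition state, acetonitrile in the conductor-like model lowers the barrier in 48, raises it in 17 and leaves it about the same in 35: this step belongs to the 35 with about the same barrier; in SMD acetonitrile raises this step's barrier.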